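Start with what sits on the reacting atoms. One partner is `CC(=O)[N-:1][N+:8](C)=[CH2:6]`. Its N1 carries an acetyl group and the formal negative charge. N1 is joined to N8, which carries a methyl group, the formal positive charge and a double bond to the methylene end, C6. The other partner is the alkyne `C[C:2]#[C:3]c1ncco1`, where C2 bears a methyl group and C3 bears an oxazole ring. The product as drawn is `CC(=O)[N:1]1[N:8](C)[CH2:6][C:2](C)=[C:3]1c1ncco1`.

The step drawn here, read from left to right, is a 1,3-dipolar cycloaddition of an azomethine imine to an alkyne.

The drawing tells us which atoms have to meet. C6 goes to C2, the alkyne carbon with the methyl group, and N1 goes to C3, the alkyne carbon with the oxazole ring. Two bonds form, C6-C2 and N1-C3. C6-N8 drops to a single bond, and C2-C3 drops to a double bond. The acetyl group stays on N1, the methyl group stays on N8, and the oxazole ring stays on C3. The product holds a new five-membered ring, made of two nitrogens and three carbons.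

From here on, energies are given in electronic energy at B3LYP-D3(BJ)/def2-SVP in the gas phase and a barrier is counted from the complex of the two partners, unless something else is named. The bond orders are of Wiberg's kind, in the IAO basis.

Take C6-C2 and N1-C3. 25% of the way along the stretch of the path in which the bonds change, the electronic energy at B3LYP-D3(BJ)/def2-SVP in the gas phase lies 12.4 kcal/mol above the complex of the two partners; C6-C2 measures 2.22 Å (bond order 0.28), N1-C3 measures 2.51 Å (0.15).

Where does the transition state lie? The transition state lies at 27% of the stretch of the path in which the bonds change.

Is that transition state early or late, going by the bond orders? Early or late is judged here by the bond orders: on average the two forming bonds have come 25% of their way at the transition state (early under 40%, late over 60%), which makes it early; the place on the way, in per cent of the stretch, is a second measure.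

How high is the barrier? The calculation puts the step at a 12.5 kcal/mol barrier above the complex of the two partners, in electronic energy at B3LYP-D3(BJ)/def2-SVP in the gas phase. Beside it stands a 15.1 kcal/mol barrier above the complex of the two partners, in electronic energy at ωB97M-V/def2-TZVP//B3LYP-D3(BJ)/def2-SVP in the gas phase.

Which of the two new bonds has come further at the transition state? C6-C2 is further along than N1-C3 at the transition state.

Do the two bonds change together or one after the other? Along the path C6-C2 changes before N1-C3. In terms of progress, C6-C2 has made half of its change by 36% of the stretch of the path in which the bonds change, and N1-C3 has made half of its change by 66% of that stretch. The path has a single stage.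

Now go back to N1 and C3, the pair with the oxazole ring on one side and the acetyl group on the other, and read C6-C2 next to it. 76% of the way along the stretch of the path in which the bonds change, the electronic energy at B3LYP-D3(BJ)/def2-SVP in the gas phase lies 13.3 kcal/mol below the complex of the two partners; C6-C2 measures 1.55 Å (bond order 0.93), N1-C3 measures 1.92 Å (0.65).

From the point at 76% of that stretch the energy has 39.6 kcal/mol yet to fall to the minimum at the product end of the path. The step has a reaction energy that comes to -52.9 kcal/mol between the minima at the two ends of the path, in electronic energy at B3LYP-D3(BJ)/def2-SVP in the gas phase.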